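The reactant `CC(C)[CH2:5][C:9]1([N+:4](=[O:1])[O-:6])CCC1` carries its nitro group on C9, a carbon of a four-membered ring whose other three members are methylene carbons. C9 bears no hydrogen. Next to it stands C5, a methylene carbon that joins C9 to an isopropyl group and holds H5 as one of its two hydrogens. In the nitro group, N4 is bonded to C9 and has a formal positive charge; O1 is drawn double to N4, and O6 is drawn single with a formal negative charge.

What does the drawing do with these atoms? The step reads `CC(C)[CH2:5][C:9]1([N+:4](=[O:1])[O-:6])CCC1>>CC(C)[CH:5]=[C:9]1CCC1.[N:4](=[O:1])[OH:6]`. The step drawn here, read from left to right, is a five-centre loss of nitrous acid from a nitroalkane.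

Which bonds are involved? Two bonds break, C9-N4 and H5-C5, and one forms, H5-O6.

What is new in the products? C5-C9 rises to a double bond in the alkene `CC(C)[CH:5]=[C:9]1CCC1`, exocyclic to the four-membered ring, and C5 now bears the isopropyl group and one hydrogen. The other product is nitrous acid, `[O:1]=[N:4][OH:6]`, with O6 now bearing the former H5.

On geometries from B3LYP-D3(BJ)/def2-SVP throughout: electronic energies in the gas phase, with barriers from the reactant at its lowest located minimum. This step's barrier is 43.3 kcal/mol at B3LYP/def2-SVP and 44.3 kcal/mol at B3LYP-D3(BJ)/def2-SVP: it moves by +1.0 kcal/mol. In its class 94 steps are computed alike, median move +0.4 kcal/mol; eight of ten of those steps lie between -0.3 kcal/mol and +1.1 kcal/mol: this step lies inside that span. The class's median move, +0.4 kcal/mol, is slight, and the allowance is what counts; on a next step computed alike the B3LYP/def2-SVP barrier and the class's median together estimate the barrier that B3LYP-D3(BJ)/def2-SVP would give, allowance 0.7 kcal/mol: in the class itself that held for eight of ten or more of the steps. Taken as it is, this step's barrier at B3LYP/def2-SVP misses the one at B3LYP-D3(BJ)/def2-SVP by 1.0 kcal/mol; with the median added the sum reads 43.7 kcal/mol and misses by 0.6 kcal/mol: within the allowance. This step does not belong to the 94 steps counted.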